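The bonds we have to make and break all sit in this step: `COc1ccccc1[C:3](=[CH2:8])[CH2:6][Se@:1](C)=[O:7]>>COc1ccccc1[C:3]([CH2:8][O:7][Se:1]C)=[CH2:6]`. C8-O7 is the new bond, and C6-Se1 is lost.

We read the left side starting at C6. It is a methylene carbon bonded to Se1 and to C3. Se1 also carries a methyl group and O7. C3 carries the benzene ring with its methoxy group and is double-bonded to the methylene end C8. On the right, O7 is bonded to C8 and to Se1, and the double bond runs from C3 to C6. So C3-C6 rises to a double bond, C8-C3 drops to a single bond, and Se1-O7 drops to a single bond.

As drawn, from left to right, this step is a [2,3]-sigmatropic rearrangement of an allylic sulfoxide or selenoxide (the Mislow-Evans type).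

Now we count around the reacting atoms at the saddle point: Se1, C6, C3, C8 and O7 form a ring of five atoms. We have that saddle point and the minima on both sides as optimised at B3LYP-D3(BJ)/def2-SVP. Every other level here is a single point on those same structures. What does a change of level do to the height of this saddle point? Which way does the number move, and by how much? And what becomes of the energy between the two ends of the step?

The setting, unless another is named: electronic energy, B3LYP-D3(BJ)/def2-SVP, the gas phase; a barrier is measured from the reactant at its lowest located minimum.

We take the shifts ahead of the barriers. In electronic energy in the gas phase, the change from B3LYP-D3(BJ)/def2-SVP to B3LYP/6-31G(d)//B3LYP-D3(BJ)/def2-SVP moves the barrier, counted from the reactant at its lowest located minimum, by 0.5 kcal/mol, which counts as about the same. Then the second shift goes on the board. In electronic energy in the gas phase, the change from B3LYP-D3(BJ)/def2-SVP to ωB97X-D/def2-TZVP//B3LYP-D3(BJ)/def2-SVP raises the barrier, counted from the reactant at its lowest located minimum, by 8.5 kcal/mol.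

With the shifts on the board, we turn to the barriers themselves. In the calculation, one set of structures, the saddle point and the minima on both sides as optimised at B3LYP-D3(BJ)/def2-SVP, gives a barrier in electronic energy above the reactant at its lowest located minimum in the gas phase of 10.8 kcal/mol at B3LYP-D3(BJ)/def2-SVP, 10.3 kcal/mol at B3LYP/6-31G(d) and 19.3 kcal/mol at ωB97X-D/def2-TZVP.

The last column on our board belongs to the two ends of the step, where C8-O7 stands made and C6-Se1 is gone. For the step as a whole, the calculation gives a reaction energy in electronic energy between the reactant and the product, each at its lowest located minimum at B3LYP-D3(BJ)/def2-SVP in the gas phase that comes to -16.7 kcal/mol. Beside it we write a reaction energy in electronic energy between the reactant and the product, each at its lowest located minimum at B3LYP/6-31G(d)//B3LYP-D3(BJ)/def2-SVP in the gas phase that comes to -19.7 kcal/mol. The third entry in the column is a reaction energy in electronic energy between the reactant and the product, each at its lowest located minimum at ωB97X-D/def2-TZVP//B3LYP-D3(BJ)/def2-SVP in the gas phase that comes to -11.8 kcal/mol.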